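Before any energy, I look at what hangs on the atoms that react in `CCC(=O)[C:4]1=[C:8](C)[C@@H:6]2CC[C@H:5]1[C:9]2=[O:3]`. C4 carries the propanoyl group, a ketone side chain, and C8 carries a methyl group; these two carbons share the ring double bond. C5 is bonded to C4, C6 is bonded to C8, and each of those two carbons has one hydrogen. Two methylene groups link C5 to C6. Counting round, C4, C8, C6, the two methylene carbons and C5 make a six-membered ring. The carbonyl carbon C9, with O3 on it, spans C5 and C6 as a one-carbon bridge.

The step as drawn is `CCC(=O)[C:4]1=[C:8](C)[C@@H:6]2CC[C@H:5]1[C:9]2=[O:3]>>CCC(=O)[C:4]1=[CH:5]CC[CH:6]=[C:8]1C.[C-:9]#[O+:3]`. As drawn, from left to right, this step is a cheletropic loss of carbon monoxide from a cyclic ketone to a diene.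

Reading the two sides against each other, C6-C9 and C5-C9 break, so the carbonyl bridge leaves as carbon monoxide, made of C9 and O3, and C9-O3 rises to a triple bond. In the six-membered ring, C6-C8 rises to a double bond, C4-C5 rises to a double bond, and C8-C4 drops to a single bond. The propanoyl group stays on C4 and the methyl group stays on C8.

That much comes from the drawing. What the drawing does not give is a barrier, and I want that number with its level attached. The saddle point and the minima on both sides were optimised at B3LYP-D3(BJ)/def2-SVP in the gas phase, and each other level here is a single point on those geometries. How far does the barrier of this step differ from one level to the next? How high does it come at each level? And what does each level give for the energy between the two sides?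

For what comes next, unless something else is named, an energy here is an electronic energy at B3LYP-D3(BJ)/def2-SVP in the gas phase, and a barrier is counted from the reactant at its lowest located minimum.

Take the shifts one level at a time. To begin with, going from B3LYP-D3(BJ)/def2-SVP to B3LYP/6-31G(d)//B3LYP-D3(BJ)/def2-SVP, in electronic energy in the gas phase, moves the barrier, counted from the reactant at its lowest located minimum, by 0.7 kcal/mol, which counts as about the same. Next, going from B3LYP-D3(BJ)/def2-SVP to M06-2X/def2-TZVP//B3LYP-D3(BJ)/def2-SVP, in electronic energy in the gas phase, moves the barrier, counted from the reactant at its lowest located minimum, by 0.2 kcal/mol, which counts as about the same. Then, going from B3LYP-D3(BJ)/def2-SVP to ωB97M-V/def2-TZVP//B3LYP-D3(BJ)/def2-SVP, in electronic energy in the gas phase, raises the barrier, counted from the reactant at its lowest located minimum, by 2.9 kcal/mol. The remaining two levels share a functional and differ in basis set. For the first of them, going from B3LYP-D3(BJ)/def2-SVP to ωB97X-D/6-311+G(d,p)//B3LYP-D3(BJ)/def2-SVP, in electronic energy in the gas phase, raises the barrier, counted from the reactant at its lowest located minimum, by 5.8 kcal/mol. For the second, going from B3LYP-D3(BJ)/def2-SVP to ωB97X-D/def2-SVP//B3LYP-D3(BJ)/def2-SVP, in electronic energy in the gas phase, raises the barrier, counted from the reactant at its lowest located minimum, by 8.3 kcal/mol.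

Now the barriers themselves, in the same order, with the geometry's own level at the head. On the geometries optimised at B3LYP-D3(BJ)/def2-SVP, the saddle point's and those of the minima on both sides, the barrier in electronic energy above the reactant at its lowest located minimum in the gas phase comes to 36.0 kcal/mol at B3LYP-D3(BJ)/def2-SVP, 35.3 kcal/mol at B3LYP/6-31G(d), 35.8 kcal/mol at M06-2X/def2-TZVP, 39.0 kcal/mol at ωB97M-V/def2-TZVP, 41.8 kcal/mol at ωB97X-D/6-311+G(d,p) and 44.3 kcal/mol at ωB97X-D/def2-SVP.

Now the reaction energies, for the ketone going to the diene and carbon monoxide. The calculation puts the step at a 14.9 kcal/mol reaction energy in electronic energy between the separate, relaxed molecules of the two sides at B3LYP-D3(BJ)/def2-SVP in the gas phase. Next stand a 10.7 kcal/mol reaction energy in electronic energy between the separate, relaxed molecules of the two sides at B3LYP/6-31G(d)//B3LYP-D3(BJ)/def2-SVP in the gas phase and an 8.1 kcal/mol reaction energy in electronic energy between the separate, relaxed molecules of the two sides at M06-2X/def2-TZVP//B3LYP-D3(BJ)/def2-SVP in the gas phase. Then come a 10.8 kcal/mol reaction energy in electronic energy between the separate, relaxed molecules of the two sides at ωB97M-V/def2-TZVP//B3LYP-D3(BJ)/def2-SVP in the gas phase and a 14.7 kcal/mol reaction energy in electronic energy between the separate, relaxed molecules of the two sides at ωB97X-D/6-311+G(d,p)//B3LYP-D3(BJ)/def2-SVP in the gas phase. The final entry is a 19.1 kcal/mol reaction energy in electronic energy between the separate, relaxed molecules of the two sides at ωB97X-D/def2-SVP//B3LYP-D3(BJ)/def2-SVP in the gas phase.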